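Read from `[N-:7]=[N+:1]=[O:3].CC(=O)OC[CH:9]=[C:4](C)C>>CC(=O)OC[C@@H:9]1[O:3][N:1]=[N:7][C:4]1(C)C`, the bonds to be made are O3-C9 and N7-C4. As drawn, from left to right, this step is a 1,3-dipolar cycloaddition of nitrous oxide to an alkene.

And the bonds already present, what has to happen to them? O3-N1 drops to a single bond, and C9-C4 drops to a single bond. Both pairs of atoms stay joined, so nothing is broken outright. N7-N1 is drawn as a double bond on both sides of the arrow.

What does the three-atom partner bring? `[N-:7]=[N+:1]=[O:3]` is an unbranched chain, N7, N1, O3, with N1 in the middle and a double bond on each side of it. N1 carries a formal positive charge, and N7, at one end, a formal negative charge. O3, at the other end, carries no formal charge. The two ends of this chain are the atoms that take up the new bonds.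

What sits at the two alkene carbons? In `CC(=O)OC[CH:9]=[C:4](C)C` the double bond joins C9 and C4. C9 bears one hydrogen and a methylene group, and that methylene group carries the oxygen of an acetate ester. C4 bears two methyl groups and no hydrogen. The acetate group stands one carbon away from C9, and none of its bonds is among those that change.

What is new in `CC(=O)OC[C@@H:9]1[O:3][N:1]=[N:7][C:4]1(C)C`? A five-membered ring of O3, N1, N7, C4 and C9 has closed, and no formal charge remains. C9 now bears O3 beside its hydrogen and the methylene group, and it is drawn with a defined configuration. C4 now bears N7 beside its two methyl groups.

The geometries come from B3LYP-D3(BJ)/def2-SVP; the barriers, electronic energies in the gas phase, count from the separated molecules.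

33.3 kcal/mol at M06-2X/def2-TZVP, 30.2 kcal/mol at ωB97M-V/def2-TZVP: this step's barrier moves by -3.1 kcal/mol between the two.

That move has a median of -3.1 kcal/mol in its class (75 steps computed alike) and runs from -3.5 kcal/mol to -2.7 kcal/mol in eight of ten: this step lies inside that span.

Add the class's median to a barrier at M06-2X/def2-TZVP: in eight of ten or more of these steps the sum lay within 0.4 kcal/mol of the barrier at ωB97M-V/def2-TZVP; on a next step of the class allow for as much.

Tried on this step: 30.2 kcal/mol expected, 30.2 kcal/mol found at ωB97M-V/def2-TZVP: off by 0.0 kcal/mol, inside the allowance.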